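The starting material `[CH3:3][c:10]1[cH:1][c:8](O)[n:7][nH:6]1` is a five-membered ring with two adjacent nitrogens. N6 carries a hydrogen, H6. Its ring neighbour C10 carries a methyl group, whose carbon is C3 and one of whose hydrogens is H3. On the other side of C10 sits the ring carbon C1 with its own hydrogen, then C8 with a hydroxyl group, then N7, which closes the ring back to N6.

The products are `[CH2:3]=[C:10]1[CH:1]=[C:8](O)[N:7]=[N:6]1` and `[H][H]`. Two hydrogens leave as a molecule: N6-H6 breaks, C3-H3 breaks, and H3-H6 forms. What remains has to redraw its double bonds. C3-C10 rises to a double bond, so the methyl group ends as a methylene group outside the ring, and N7-N6 rises to a double bond as well. The hydroxyl group on C8 stays where it is and takes no part in the bond changes as drawn. At the saddle point the reacting atoms form a ring of five atoms: H6, N6, C10, C3 and H3.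

How high is the climb for pushing out a hydrogen molecule in this way, and how much does the answer move when the method changes? The saddle point and the minima on both sides of it were optimised at one method only; the other methods are energy evaluations on those geometries. A word on bookkeeping comes before any energy: barriers are counted from the minimum at the reactant end of the path; unless something else is named they are given in electronic energy, in the gas phase, at B3LYP-D3(BJ)/def2-SVP.

For the geometries' own method the calculation gives a barrier of 102.6 kcal/mol in electronic energy above the minimum at the reactant end of the path at B3LYP-D3(BJ)/def2-SVP in the gas phase. The other end of the path is described by a reaction energy of 60.8 kcal/mol in electronic energy between the minima at the two ends of the path at B3LYP-D3(BJ)/def2-SVP in the gas phase.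

What does the same functional give with its dispersion term taken away? The calculation gives a barrier of 103.8 kcal/mol in electronic energy above the minimum at the reactant end of the path at B3LYP/def2-SVP//B3LYP-D3(BJ)/def2-SVP in the gas phase. Seen from the other side, at B3LYP-D3(BJ)/def2-SVP, in electronic energy, the D3(BJ) dispersion term lowers the barrier, counted from the minimum at the reactant end of the path, by 1.2 kcal/mol. Next to it stands a reaction energy of 60.5 kcal/mol in electronic energy between the minima at the two ends of the path at B3LYP/def2-SVP//B3LYP-D3(BJ)/def2-SVP in the gas phase.

Then comes the other functional with its own basis set. Here the calculation gives a barrier of 111.2 kcal/mol in electronic energy above the minimum at the reactant end of the path at ωB97M-V/def2-TZVP//B3LYP-D3(BJ)/def2-SVP in the gas phase, along with a reaction energy of 61.7 kcal/mol in electronic energy between the minima at the two ends of the path at ωB97M-V/def2-TZVP//B3LYP-D3(BJ)/def2-SVP in the gas phase. As for the shift against the starting method, the calculation finds that going from B3LYP-D3(BJ)/def2-SVP to ωB97M-V/def2-TZVP//B3LYP-D3(BJ)/def2-SVP, in electronic energy in the gas phase, raises the barrier, counted from the minimum at the reactant end of the path, by 8.7 kcal/mol.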